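Note to self on this silyl hop. Start from the reactant, `CCO/[C:1]([C:9](CC)=[O:3])=[C:7](\C)[O:8][SiH3:5]`: the silyl group sits on O8, O8 sits on C7, and C7 also carries a methyl group and a double bond to C1. C1 carries the ethoxy group and is joined to C9, which bears an ethyl group and a double bond to O3.

The whole step as drawn is `CCO/[C:1]([C:9](CC)=[O:3])=[C:7](\C)[O:8][SiH3:5]>>CCO/[C:1](=[C:9](\CC)[O:3][SiH3:5])[C:7](C)=[O:8]`.

The step drawn here, read from left to right, is a 1,5-shift of a silyl group between the two oxygens of a silyl enol ether of a 1,3-dicarbonyl compound.

Reading the two sides: O3-Si5 forms and O8-Si5 breaks. C9-C1 and C7-O8 each rise to a double bond, while O3-C9 and C1-C7 each drop to a single bond.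

The forecaster reasoned that silicon should accept a fifth ligand readily. It reasoned that negative charge should spread over the chain from O3 to O8. It thought that the hydrogens on silicon should get in nobody's way at the transition state. The forecaster expected a barrier beneath what a carbon-based group would need.

For the energy of the two sides, the forecaster expected them to lie close since both are the same kind of compound. It reasoned that an ethyl group on an alkene carbon should support the double bond slightly better than a methyl group. It thought that putting the ketone on the methyl side should ease matters around the ethoxy group. The forecaster concluded that the product should lie slightly below the reactant.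

Energies are given in electronic energy at ωB97M-V/def2-TZVP//B3LYP-D3(BJ)/def2-SVP in the gas phase, unless something else is named, and a barrier is counted from the reactant at its lowest located minimum.

For this step the calculation arrives at a barrier in electronic energy above the reactant at its lowest located minimum at ωB97M-V/def2-TZVP//B3LYP-D3(BJ)/def2-SVP in the gas phase that comes to 6.4 kcal/mol. On the height of the climb, the blind forecast of 18.0 kcal/mol for the barrier in electronic energy above the reactant at its lowest located minimum at ωB97M-V/def2-TZVP//B3LYP-D3(BJ)/def2-SVP in the gas phase lies 11.6 kcal/mol over the calculated value.

Where does the count start? The path has a zero of its own, and from it the saddle point stands at a barrier in electronic energy above the minimum at the reactant end of the path at ωB97M-V/def2-TZVP//B3LYP-D3(BJ)/def2-SVP in the gas phase that comes to 4.7 kcal/mol.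

Next question: what does the level do to the number?

With the saddle point and the minima on both sides kept as optimised at B3LYP-D3(BJ)/def2-SVP, the barrier in electronic energy above the reactant at its lowest located minimum in the gas phase comes to 6.0 kcal/mol at B3LYP-D3(BJ)/def2-SVP, 6.3 kcal/mol at B3LYP/6-31G(d), 6.2 kcal/mol at B3LYP-D3(BJ)/def2-TZVP, 7.2 kcal/mol at ωB97X-D/6-311+G(d,p) and 6.4 kcal/mol at ωB97M-V/def2-TZVP.

Taking these one at a time, in electronic energy in the gas phase, the change from B3LYP-D3(BJ)/def2-SVP to B3LYP/6-31G(d)//B3LYP-D3(BJ)/def2-SVP moves the barrier, counted from the reactant at its lowest located minimum, by 0.3 kcal/mol, which counts as about the same. Next, in electronic energy in the gas phase, the change from B3LYP-D3(BJ)/def2-SVP to B3LYP-D3(BJ)/def2-TZVP//B3LYP-D3(BJ)/def2-SVP moves the barrier, counted from the reactant at its lowest located minimum, by 0.2 kcal/mol, which counts as about the same. Then, in electronic energy in the gas phase, the change from B3LYP-D3(BJ)/def2-SVP to ωB97X-D/6-311+G(d,p)//B3LYP-D3(BJ)/def2-SVP raises the barrier, counted from the reactant at its lowest located minimum, by 1.2 kcal/mol.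

Continuum media come last, two models for each of two solvents. To begin, going from the gas phase to a conductor-like polarizable continuum model of toluene at B3LYP-D3(BJ)/def2-SVP, in electronic energy, moves the barrier, counted from the reactant at its lowest located minimum, by 0.7 kcal/mol, which counts as about the same. In the same solvent, going from the gas phase to the SMD (solvation model based on density) continuum model of toluene at B3LYP-D3(BJ)/def2-SVP, in electronic energy, moves the barrier, counted from the reactant at its lowest located minimum, by 0.5 kcal/mol, which counts as about the same. Switching solvent, going from the gas phase to a conductor-like polarizable continuum model of acetonitrile at B3LYP-D3(BJ)/def2-SVP, in electronic energy, lowers the barrier, counted from the reactant at its lowest located minimum, by 1.3 kcal/mol. Again in that solvent, going from the gas phase to the SMD (solvation model based on density) continuum model of acetonitrile at B3LYP-D3(BJ)/def2-SVP, in electronic energy, lowers the barrier, counted from the reactant at its lowest located minimum, by 1.5 kcal/mol.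

Now where the step leads. The path ends with a reaction energy in electronic energy between the minima at the two ends of the path at ωB97M-V/def2-TZVP//B3LYP-D3(BJ)/def2-SVP in the gas phase that comes to -0.4 kcal/mol. The optimisation level gives a reaction energy in electronic energy between the minima at the two ends of the path at B3LYP-D3(BJ)/def2-SVP in the gas phase that comes to -0.3 kcal/mol. The separated molecules show a reaction energy in electronic energy between the separate, relaxed molecules of the two sides at ωB97M-V/def2-TZVP//B3LYP-D3(BJ)/def2-SVP in the gas phase that comes to 0.1 kcal/mol.

The blind forecast of -0.6 kcal/mol for the reaction energy in electronic energy between the separate, relaxed molecules of the two sides at ωB97M-V/def2-TZVP//B3LYP-D3(BJ)/def2-SVP in the gas phase lies 0.7 kcal/mol under the calculated value and counts as a hit.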